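Start with what the drawing itself can vouch for: `[C@H]12C[C@@](C(O[C@H]1c1c(cc(O)cc1)Cl)(C)C)([OH:5])CC=C2C.O=[C:6](C)[n+:1]1ccc(cc1)N(C)C.C(C)(C([O-:8])=O)C>>c1cc(cc(c1[C@@H]1OC(C)([C@]2(C[C@@H]1C(=CC2)C)[O:5][C:6](C)=O)C)Cl)O.CC(C)C(=O)[OH:8].N(c1cc[n:1]cc1)(C)C`. O5 is a hydroxyl oxygen on a ring carbon that bears no hydrogen. A neighbouring ring carbon carries two methyl groups and the ring oxygen. C6 is the acetyl carbon, bonded to N1, the ring nitrogen with the formal positive charge. O8 is an oxygen of the isobutyrate, which has the formal negative charge. Which bonds must change? O5-C6 forms, H5-O8 forms, C6-N1 breaks and O5-H5 breaks. What happens here is an acyl transfer from an acyl pyridinium ion to an alcohol, with a carboxylate taking the proton.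

What would one expect from these structures alone? The forecaster had the structures, the bonds that change, the method and the questions, but no number. In the gas phase it expected the reactants to lie as a tight ion pair. The forecaster reasoned that the charges stay close and are neutralised as the reaction proceeds. That should hold the barrier down. The forecaster thought that the fully substituted carbon bearing O5 should raise the barrier above that of a primary or secondary alcohol. It reasoned that the small and highly electrophilic acetyl group should offset part of that penalty. The forecaster argued that a neutral alcohol is a poor nucleophile and that the carboxylate is a strong base in the gas phase. It concluded that H5 should sit closer to O8 than to O5 at the saddle point, with the transfer nearly complete.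

What, then, are the distances? In the reactants the computation yields C6-N1 at 1.45 Å at the path's reactant end and O5-H5 measuring 1.00 Å at the reactant end. The saddle point has lengths of 1.92 Å for O5-C6 and 1.17 Å for H5-O8 and 1.54 Å for C6-N1 and 1.26 Å for O5-H5. In the products stand O5-C6 measuring 1.34 Å at the path's end and H5-O8 measuring 1.01 Å at the product end of the path. Turning to the proton's new partner, the blind forecast of 1.13 Å for H5-O8 at the saddle point is 0.04 Å shorter than the calculated value. The forecast of 1.32 Å for O5-H5 is 0.06 Å longer than the calculated value.

Lengths alone leave open how much bonding each contact carries. Bond orders are Wiberg values, by GFN2-xTB. The heavy-atom contacts at the saddle point are O5-C6 with a bond order of 0.38 in the transition state and C6-N1 with a bond order of 0.80. Around the proton the same structure has H5-O8 with a bond order of 0.48 and O5-H5 with a bond order of 0.35.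

What is the barrier? Energies are gas-phase electronic energy, measured from the reactant-side minimum; at the reactant end the molecules lie together as one complex. The energies and structures were taken from the neural network potential OrbMol v2. The potential aims to copy ωB97M-V with def2-TZVPD. A small network taught on related steps at the potential's target DFT level corrected the electronic energies. The computation shows a barrier that comes to 13.6 kcal/mol. The blind forecast of 16.0 kcal/mol for the barrier lies 2.4 kcal/mol over the calculated value. And where does the step finish? It comes out with a -21.2 kcal/mol reaction energy between the two end minima, with the products together as one complex. Just one starting arrangement and conformer of the partners was followed. The electronic energies hold no zero-point energy, and a hydrogen moves in this step. A hydrogen bond that is not drawn joins the former H5 to N1 at the end. At the end of this path the pyridine has left the carbon; a shallow tetrahedral adduct on the way is not ruled out at the reference level.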